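Start with what hangs on the reacting atoms. In `C/[N:8]=[N+:6](\C)[N-:4]C(=O)OC` there is a chain of three nitrogens, N4, N6 and N8, and each of them carries exactly one substituent. N4, at one end, is bonded to the carbonyl carbon of a methyl ester group. N6, in the middle, carries a methyl group, and N8, at the other end, carries a methyl group as well. As drawn, N4 has a formal minus charge and N6 a formal plus charge, with a single bond from N4 to N6 and a double bond from N6 to N8.

The other molecule, `FC(F)(F)[C:2]#[C:3]C(F)(F)F`, is a chain of four carbons with a triple bond in the middle, between C2 and C3. Each of these two carbons carries a trifluoromethyl group and nothing else, so C2 and C3 look the same as drawn. None of the reacting atoms in either molecule has a hydrogen on it.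

Now the reaction itself. N8-C2 forms and N4-C3 forms, so the two ends of the nitrogen chain get tied to the two carbons of the triple bond. In the same step, N8-N6 drops to a single bond and C2-C3 drops to a double bond. No atom leaves.

The product is `COC(=O)[N:4]1[C:3](C(F)(F)F)=[C:2](C(F)(F)F)[N:8](C)[N:6]1C`, a five-membered ring with three nitrogens in a row and two carbons, and it has no formal charges as drawn. Every group stays where it started. The ester group is on N4, which now sits between N6 and C3. The two methyl groups are on the neighbouring atoms N6 and N8. The two trifluoromethyl groups are on the ring carbons C2 and C3, with C2 next to N8 and C3 next to N4.

A card of this reaction's class is counted over 36 reactions that we have computed ourselves, each with a path that joins its two ends; each is, as drawn, a 1,3-dipolar cycloaddition of an azimine to an alkyne; all of them pair an azimine with an internal alkyne or ethyne. Energies are electronic energies at ωB97M-V/def2-TZVP//B3LYP-D3(BJ)/def2-SVP in the gas phase; a barrier counts from the separated molecules. Eight of ten barriers of the card lie between 8.0 kcal/mol and 21.5 kcal/mol; the median is 13.7 kcal/mol. Tried on its own members, each left out in turn, the median of the others misses the calculated barrier by 3.5 kcal/mol on the mean; 53% of these estimates lie within two kcal/mol. The card's estimate for this reaction, made without it, comes to 13.8 kcal/mol. Calculated, the barrier is 5.2 kcal/mol. This barrier lies under the lower end of the span in which eight of ten of the card's barriers lie. At 8.6 kcal/mol too high, the estimate's miss is larger than the card's mean error of 3.5 kcal/mol. At the saddle point, for N8-C2 eight of ten of the card's reactions have 2.08 Å to 2.20 Å, the card estimates 2.15 Å, and the calculation gives 2.22 Å; for N4-C3 eight of ten of the card's reactions have 2.12 Å to 2.22 Å, the card estimates 2.19 Å, and the calculation gives 2.13 Å. By how far its bonds have changed, this is an early transition state.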